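Two bonds have to be made in `C[N-:4][N+:9]#[C:3]C(F)(F)F.C1CC([CH:7]=[CH2:5])C1>>C[N:4]1[N:9]=[C:3](C(F)(F)F)[CH2:5][C@H:7]1C1CCC1`: C3-C5 and N4-C7. C3 carries the trifluoromethyl group, N4 the methyl group and C7 the cyclobutane ring, while C5 is a methylene end. C5-C7 drops to a single bond, and C3-N9 is drawn triple on the left and double on the right. C3, C5, C7, N4 and N9 then make up one ring of five atoms in the product.

As drawn, from left to right, this step is a 1,3-dipolar cycloaddition of a nitrile imine to an alkene.

Between these two sides lies one saddle point. How high is it, and does a single number describe it? Which kind of energy stands behind a quoted barrier, and what happens to the value when that kind is exchanged for another?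

For the starting value, the level is ωB97M-V/def2-TZVP//B3LYP-D3(BJ)/def2-SVP in the gas phase, the energies are given in electronic energy and a barrier is counted from the separated molecules, unless something else is named. In these terms the calculation finds a barrier of 5.2 kcal/mol above the separated molecules, in electronic energy at ωB97M-V/def2-TZVP//B3LYP-D3(BJ)/def2-SVP in the gas phase.

The first correction concerns vibration. Zero-point energy is the vibrational energy that a molecule keeps even at rest in its ground state. With this term included, the saddle point stands at a barrier of 5.9 kcal/mol above the separated molecules, in electronic energy with zero-point energy at ωB97M-V/def2-TZVP//B3LYP-D3(BJ)/def2-SVP in the gas phase. Going from electronic energy to electronic energy with zero-point energy at B3LYP-D3(BJ)/def2-SVP in the gas phase moves the barrier, counted from the separated molecules, by 0.7 kcal/mol: the two values count as about the same.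

What does enthalpy make of the same saddle point? The answer in the calculation is a barrier of 5.6 kcal/mol above the separated molecules, in enthalpy at ωB97M-V/def2-TZVP//B3LYP-D3(BJ)/def2-SVP in the gas phase. Going from electronic energy to enthalpy at B3LYP-D3(BJ)/def2-SVP in the gas phase moves the barrier, counted from the separated molecules, by 0.4 kcal/mol: the two values count as about the same.

The next kind, in its harmonic form at the pressure standard state, comes out as a barrier of 19.6 kcal/mol above the separated molecules, in free energy (harmonic, 1 atm) at ωB97M-V/def2-TZVP//B3LYP-D3(BJ)/def2-SVP in the gas phase. Going from electronic energy to free energy (harmonic, 1 atm) at B3LYP-D3(BJ)/def2-SVP in the gas phase raises the barrier, counted from the separated molecules, by 14.4 kcal/mol.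

How does the treatment of the low modes bear on this value? Handling them after Grimme yields a barrier of 20.0 kcal/mol above the separated molecules, in free energy (low modes after Grimme, 1 atm) at ωB97M-V/def2-TZVP//B3LYP-D3(BJ)/def2-SVP in the gas phase. Going from electronic energy to free energy (low modes after Grimme, 1 atm) at B3LYP-D3(BJ)/def2-SVP in the gas phase raises the barrier, counted from the separated molecules, by 14.8 kcal/mol.

One choice remains open, the standard state, and each of the two treatments of the modes can be taken to it. For the harmonic treatment, the optimised structures give a barrier of 17.8 kcal/mol above the separated molecules, in free energy (harmonic, 1 M) at ωB97M-V/def2-TZVP//B3LYP-D3(BJ)/def2-SVP in the gas phase. Going from electronic energy to free energy (harmonic, 1 M) at B3LYP-D3(BJ)/def2-SVP in the gas phase raises the barrier, counted from the separated molecules, by 12.6 kcal/mol. For the low-mode treatment, the corresponding entry is a barrier of 18.1 kcal/mol above the separated molecules, in free energy (low modes after Grimme, 1 M) at ωB97M-V/def2-TZVP//B3LYP-D3(BJ)/def2-SVP in the gas phase. Going from electronic energy to free energy (low modes after Grimme, 1 M) at B3LYP-D3(BJ)/def2-SVP in the gas phase raises the barrier, counted from the separated molecules, by 12.9 kcal/mol.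

Each of these values belongs to the same saddle point and the same pair of separated molecules. Where does the step lead?

The step shows a reaction energy that comes to -64.8 kcal/mol between the minima at the two ends of the path, in electronic energy at B3LYP-D3(BJ)/def2-SVP in the gas phase.

It also shows a reaction energy that comes to -71.8 kcal/mol between the minima at the two ends of the path, in electronic energy at ωB97M-V/def2-TZVP//B3LYP-D3(BJ)/def2-SVP in the gas phase.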